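How high is the barrier for each of the two ways in which `C[C:7]#[N+:5][S-:2]` can add to `C/[CH:9]=[N:8]/C`, and what sets the two transition states apart?

The bonds to be made are C7-C9 and S2-N8 on one way round, C7-N8 and S2-C9 on the other. The bonds that lose order are the same on both: C7-N5 drops from a triple to a double bond, and C9-N8 drops to a single bond. In the dipole, C7 carries a methyl group and is bonded to N5, which carries the formal positive charge, while S2 carries the formal negative charge. In the partner, C9 carries a methyl group and a hydrogen, and N8 carries a methyl group.

One way round joins C9 to C7 and N8 to S2, and S2 ends up bonded to two nitrogen atoms: `C[C:7]#[N+:5][S-:2].C/[CH:9]=[N:8]/C>>C[C:7]1=[N:5][S:2][N:8](C)[C@H:9]1C`.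

The carbon to dipole carbon path: this way round is one of two ways in which these two partners could add; calculation alone does not settle which way such partners take in an experiment.

The other way round, the carbon to dipole sulfur path, joins C9 to S2 and N8 to C7, and C9 ends up between S2 and N8: `C[C:7]#[N+:5][S-:2].C/[CH:9]=[N:8]/C>>C[C:7]1=[N:5][S:2][C@@H:9](C)[N:8]1C`. Each product as drawn holds a five-membered ring.

Three questions are open. How far have the new bonds come at each transition state? How high is each barrier? What differs in the charges on the four reacting atoms?

Charges are IAO charges and bond orders are Wiberg bond orders in the IAO basis, at B3LYP-D3(BJ)/def2-SVP. Take the new bonds of each path in turn. C7-C9 has made 39% of its change in bond order at the transition state of the carbon to dipole carbon path, and S2-N8 has made 31% of its change in bond order. On the other side of the fork, C7-N8 has made 27% of its change in bond order at the transition state of the carbon to dipole sulfur path, and S2-C9 has made 19% of its change in bond order. As for the position of these saddle points, the transition state is early in both paths.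

The heights need an energy scale: energies are given in electronic energy at ωB97M-V/def2-TZVP//B3LYP-D3(BJ)/def2-SVP in the gas phase, unless something else is named, and a barrier is counted from the separated molecules. In the calculation, from the carbon to dipole carbon path to the carbon to dipole sulfur path the barrier in electronic energy above the separated molecules at ωB97M-V/def2-TZVP//B3LYP-D3(BJ)/def2-SVP in the gas phase goes down by 15.6 kcal/mol, from 18.9 kcal/mol to 3.3 kcal/mol. The carbon to dipole sulfur path is favoured over the carbon to dipole carbon path, of the paths computed. For comparison, the barrier in electronic energy above the separated molecules at B3LYP-D3(BJ)/def2-SVP in the gas phase on the carbon to dipole carbon path, 13.3 kcal/mol, is higher than that on the carbon to dipole sulfur path, -0.5 kcal/mol. The two products also differ, as the two rings are joined up differently, and the computed values are these: the reaction energy in electronic energy between the separate, relaxed molecules of the two sides at ωB97M-V/def2-TZVP//B3LYP-D3(BJ)/def2-SVP in the gas phase on the carbon to dipole carbon path, -35.1 kcal/mol, is higher than that on the carbon to dipole sulfur path, -45.8 kcal/mol.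

Now the charges at the two saddle points, one atom at a time. Start with the dipole carbon: the charge on C7 at the transition state of the carbon to dipole carbon path, 0.10 e, is more negative than that at the transition state of the carbon to dipole sulfur path, 0.17 e. The partner's atoms come next, with a charge of 0.00 e on C9 at the transition state of the carbon to dipole carbon path beside a charge of -0.28 e on N8. Their counterparts are a charge of 0.05 e on C9 at the transition state of the carbon to dipole sulfur path and a charge of -0.25 e on N8. And the sulfur end of the dipole? The charge on S2 at the transition state of the carbon to dipole carbon path, 0.11 e, is more positive than that at the transition state of the carbon to dipole sulfur path, -0.14 e.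

Does the charge on S2 go along with the barrier in this pair?

In this pair the lower barrier in electronic energy above the separated molecules at ωB97M-V/def2-TZVP//B3LYP-D3(BJ)/def2-SVP in the gas phase goes with the more negative charge on S2 at the transition state.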